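`[Br-:7].CC(C)[S@@+:5](C)[CH3:3]`

Two bonds carry this reaction: Br7-C3 forms, and C3-S5 breaks. The reactants are the bromide ion `[Br-:7]` and the sulfonium cation `CC(C)[S@@+:5](C)[CH3:3]`. In the cation, S5 bears the formal positive charge and is bonded to three carbon atoms: the methyl carbon C3, a further methyl carbon, and the central carbon of an isopropyl group. The products are the methyl bromide `[Br:7][CH3:3]` and the neutral thioether `CC(C)[S:5]C`, in which S5 keeps its isopropyl group and the other methyl group. The whole change is written as `[Br-:7].CC(C)[S@@+:5](C)[CH3:3]>>[Br:7][CH3:3].CC(C)[S:5]C`. C3 is a methyl carbon with three hydrogen atoms on both sides of the equation; only its fourth partner is exchanged, sulfur for bromine. An anion and a cation go in, and two neutral molecules come out.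

The drawn structures leave several things open. How high is the barrier? Where on the path does the transition state lie? Does the path pass through one stage or through several? And at what points of the path does each of the two bonds reach the middle of its change?

Following the two bonds needs a measure for them and a convention for the energies. For the bonds, bond orders are Wiberg bond orders in the IAO basis. For the energies, what follows is electronic energy at B3LYP-D3(BJ)/ma-def2-SVP (with p functions on hydrogen) in a conductor-like polarizable continuum model of acetonitrile wherever nothing else is named, with each barrier counted from the complex of the two partners; the geometries were optimised in that medium too.

The walk starts at the reactant end, where the things to look at are the distance from Br7 to the methyl carbon and the state of the bond from that carbon to sulfur. In the calculation, 5% into the stretch of the path in which the bonds change, the electronic energy at B3LYP-D3(BJ)/ma-def2-SVP (with p functions on hydrogen) in a conductor-like polarizable continuum model of acetonitrile stands at 8.0 kcal/mol above the complex of the two partners; Br7-C3 is 2.90 Å long (bond order 0.07), C3-S5 is 1.94 Å long (0.90).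

As to the form of the path between the two ends, the path runs in one stage. The progress of each bond can then be located on it. For the new bond, Br7-C3 reaches half of its change at 53% of the stretch of the path in which the bonds change. For the bond to sulfur, C3-S5 reaches half of its change at 46% of that stretch.

The next place to look at is the top of the profile. According to the computed path, the transition state comes at 54% of that stretch. At that place both distances to C3 and both bond orders are of interest, side by side: 54% into the stretch of the path in which the bonds change, the electronic energy at B3LYP-D3(BJ)/ma-def2-SVP (with p functions on hydrogen) in a conductor-like polarizable continuum model of acetonitrile stands at 24.3 kcal/mol above the complex of the two partners; Br7-C3 is 2.44 Å long (bond order 0.51), C3-S5 is 2.46 Å long (0.40). On the position of this structure between the two ends, judged by how far the bond changes have come, the transition state is central.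

What remains is the height of the climb itself. The optimised structures yield a barrier of 24.3 kcal/mol in electronic energy above the complex of the two partners at B3LYP-D3(BJ)/ma-def2-SVP (with p functions on hydrogen) in a conductor-like polarizable continuum model of acetonitrile. A single-point energy on the same geometries gives a barrier of 29.8 kcal/mol in electronic energy above the complex of the two partners at ωB97M-V/def2-TZVP//B3LYP-D3(BJ)/ma-def2-SVP (with p functions on hydrogen) in a conductor-like polarizable continuum model of acetonitrile.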